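The question is through which transition state the step `C[N-:5][N+:4]#[C:6]C(F)(F)F.FC(F)[C:9]#[CH:2]>>C[n:5]1[n:4][c:6](C(F)(F)F)[c:9](C(F)F)[cH:2]1` passes, and how high its barrier is.

A methyl group sits on N5 and a trifluoromethyl group on C6, the two ends of the three-atom chain N5, N4, C6. On the alkyne, a difluoromethyl group sits on C9 and a hydrogen on C2. The step drawn here, read from left to right, is a 1,3-dipolar cycloaddition of a nitrile imine to an alkyne. Partner A is `C[N-:5][N+:4]#[C:6]C(F)(F)F`, which bears N4, N5 and C6, and partner B is `[CH:2]#[C:9]C(F)F`, which bears C2 and C9. Two bonds form, C6-C9 and N5-C2, and they join the three-atom chain of partner A to the two alkyne carbons of partner B. The new ring holds five atoms. C6-N4 and C9-C2 are drawn as triple bonds in the partners and stand as ring bonds in the product.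

The forecaster reasoned that the trifluoromethyl group would make C6 electrophilic. It reasoned that the difluoromethyl group would make C2 the nucleophilic end of the alkyne, which is probably mistaken, since this electron-withdrawing group should make C2 the electrophilic end. On the forecaster's premise, the pairing of C6 with C9 should be electronically mismatched, and the contact between the two fluorinated groups should raise the barrier further. The forecaster pictured N5 as the nucleophilic end of the dipole and C2 as an open carbon. The fluorinated groups were thought to impede the approach of C6 to C9. The forecaster expected N5-C2 to be further along than C6-C9 at the transition state, with the nitrogen-carbon distance the shorter of the two.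

The saddle point of the calculation has lengths of 2.37 Å for C6-C9 and 2.42 Å for N5-C2 at the transition state, with a single imaginary frequency of 293i cm-1. Concerning C6-C9, the blind forecast of 2.38 Å for C6-C9 at the transition state came out 0.01 Å too long, which counts as a hit. For N5-C2, the forecast of 2.22 Å for N5-C2 came out 0.20 Å too short. Along the reaction coordinate, C6-C9 makes up 52% of the stretching of the two forming bonds in the imaginary mode, and N5-C2 makes up 48% of the stretching of the two forming bonds in the imaginary mode.

Bond orders are Wiberg bond orders in the IAO basis, at B3LYP-D3(BJ)/def2-SVP. How far has each forming bond come by this point? C6-C9 has made 15% of its change in bond order at the transition state, and N5-C2 has made 14% of its change in bond order. The bond order of C6-C9 at the transition state, 0.20, and that of N5-C2, 0.19, are about the same. The blind forecast that N5-C2 would be further along than C6-C9 at the transition state does not hold: C6-C9 and N5-C2 are about equally far along at the transition state. Inside the partners, the calculation has a bond order of 2.05 for C6-N4 at the transition state and a bond order of 2.66 for C9-C2. The path runs in one stage, and the transition state is early.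

What does reaching this geometry cost? Energies are given in electronic energy at ωB97M-V/def2-TZVP//B3LYP-D3(BJ)/def2-SVP in the gas phase and a barrier is counted from the complex of the two partners, unless something else is named. The account starts with the bending of the partners: the electronic distortion energy of partner B at B3LYP-D3(BJ)/def2-SVP in the gas phase, 5.0 kcal/mol, is smaller than that of partner A, 9.0 kcal/mol. Against these costs the calculation sets an electronic interaction energy of -12.6 kcal/mol between the two distorted partners at the transition state at B3LYP-D3(BJ)/def2-SVP in the gas phase. As for which partner gives electrons, the gap from the HOMO of partner A to the LUMO of partner B at B3LYP-D3(BJ)/def2-SVP, 6.9 eV, and the gap from the HOMO of partner B to the LUMO of partner A at B3LYP-D3(BJ)/def2-SVP, 7.1 eV, are about the same.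

The calculation arrives at a barrier that comes to 9.4 kcal/mol above the complex of the two partners, in electronic energy at ωB97M-V/def2-TZVP//B3LYP-D3(BJ)/def2-SVP in the gas phase. On that height, the blind forecast of 14.5 kcal/mol for the barrier in electronic energy above the complex of the two partners at ωB97M-V/def2-TZVP//B3LYP-D3(BJ)/def2-SVP in the gas phase came out 5.1 kcal/mol too high. The step closes with a -118.8 kcal/mol reaction energy between the minima at the two ends of the path, in electronic energy at ωB97M-V/def2-TZVP//B3LYP-D3(BJ)/def2-SVP in the gas phase.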